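At the reactant end of the path, every bond stands as drawn on the left of this scheme: `C=C/[CH:9]=[N+:7](/C)[CH2-:1].C/[CH:4]=[CH:5]\OC(F)(F)F>>C=C[C@@H:9]1[N:7](C)[CH2:1][C@@H:4](C)[C@H:5]1OC(F)(F)F`. The step drawn here, read from left to right, is a 1,3-dipolar cycloaddition of an azomethine ylide to an alkene. The first species on the left, `C=C/[CH:9]=[N+:7](/C)[CH2-:1]`, is a chain of three atoms, C1, N7 and C9. N7 carries a formal positive charge and a methyl group; C1 is a methylene end with a formal negative charge; C9 is double-bonded to N7 and bears a vinyl group. Its partner, `C/[CH:4]=[CH:5]\OC(F)(F)F`, is an alkene with a double bond between C4 and C5: C4 carries a methyl group, and C5 a trifluoromethoxy group. Four atoms carry the change: C1 and C9 at the ends of the chain, C4 and C5 at the alkene. The product, `C=C[C@@H:9]1[N:7](C)[CH2:1][C@@H:4](C)[C@H:5]1OC(F)(F)F`, holds two new bonds, C9-C5 and C1-C4, and these close a five-membered ring of N7, C1, C4, C5 and C9. C9-N7 drops to a single bond, and so does C5-C4. N7 keeps its methyl group, and neither N7 nor C1 carries a formal charge in the product. The vinyl group stays on C9, the methyl group on C4 and the trifluoromethoxy group on C5, and these three carbons are stereocentres as drawn. The path followed here is endo, with the methyl group as reference group.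

Unless something else is named, barriers are counted from the complex of the two partners and given in electronic energy, in the gas phase, at B3LYP-D3(BJ)/def2-SVP. The bond orders are of Wiberg's kind, in the IAO basis. The atoms to look at on the climb are C9 with C5, and C1 with C4. 26% of the way along the stretch of the path in which the bonds change, the electronic energy at B3LYP-D3(BJ)/def2-SVP in the gas phase lies 8.3 kcal/mol above the complex of the two partners; C9-C5 measures 2.54 Å (bond order 0.16), C1-C4 measures 2.42 Å (0.22). Where does the transition state lie? The transition state comes at 36% of the stretch of the path in which the bonds change. How high does the energy stand there? The calculation gives a barrier of 9.1 kcal/mol in electronic energy above the complex of the two partners at B3LYP-D3(BJ)/def2-SVP in the gas phase. Beside it stands a barrier of 9.8 kcal/mol in electronic energy above the complex of the two partners at ωB97M-V/def2-TZVP//B3LYP-D3(BJ)/def2-SVP in the gas phase. How far have the two forming bonds come at that point? Early or late is judged here by the bond orders: on average the two forming bonds have come 28% of their way at the transition state (early under 40%, late over 60%), which makes it early; the place on the way, in per cent of the stretch, is a second measure. The path runs in one stage.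

Then the bonds to look at are again C9-C5 and C1-C4. 98% of the way along the stretch of the path in which the bonds change, the electronic energy at B3LYP-D3(BJ)/def2-SVP in the gas phase lies 36.1 kcal/mol below the complex of the two partners; C9-C5 measures 1.72 Å (bond order 0.89), C1-C4 measures 1.60 Å (0.95). The point at 98% of that stretch is not the path's end: its energy stands 15.9 kcal/mol above the minimum at the product end of the path. The step has a reaction energy that comes to -52.0 kcal/mol in electronic energy between the minima at the two ends of the path at B3LYP-D3(BJ)/def2-SVP in the gas phase. For steps of this kind the more reliable ωB97M-V/def2-TZVP puts the reaction energy about 9 kcal/mol lower than B3LYP-D3(BJ)/def2-SVP does, which would make it about -61 kcal/mol for this step.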